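What happens to the atoms in `N[C@@H:2]([CH2:3]O)[CH:6]1O[O:4]1>>N[C@@H:2]1[O:4]O[C@H:6]1[CH2:3]O`, and how does its barrier stand between two kinds of calculation, within its class, and for a next step of that class?

The answer starts from the groups drawn on the left: C2 bears an amino group and a hydrogen, C3 is the methylene end of a hydroxymethyl group on C2, and C6, bonded to C2, bears a hydrogen and belongs to a three-membered ring with two oxygens, one of them O4. What changes in this step is this: a carbon-carbon bond forms, a carbon-oxygen bond forms, a carbon-carbon bond breaks and a carbon-oxygen bond breaks; the class of this step holds steps that start from one molecule, taken from two public data sets and computed anew, that share one pattern of such changes with it. For the class it counts which bonds change and which of them share an atom, nothing else in the molecule; no member has more than 10 non-hydrogen atoms.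

The hydroxymethyl group changes carbons: C2-C3 breaks and C6-C3 forms. O4 changes carbons the opposite way in the same step: C6-O4 breaks and C2-O4 forms. The reacting atoms C2, C3, C6 and O4 form a ring of four atoms at the saddle point. New in the product is a four-membered ring of C2, O4, the second oxygen and C6; C2 now bears the amino group, a hydrogen and O4, and C6 bears the hydroxymethyl group, a hydrogen and the second oxygen.

The geometries come from B3LYP-D3(BJ)/def2-SVP; the barriers, electronic energies in the gas phase, count from the minimum at the reactant end of the path. At B3LYP-D3(BJ)/def2-SVP this step's barrier is 65.0 kcal/mol, at ωB97M-V/def2-TZVP 68.4 kcal/mol: a move by +3.4 kcal/mol. The class's own record, 95 steps computed alike: a median move of +4.9 kcal/mol, eight of ten from +1.5 kcal/mol to +8.1 kcal/mol: this step lies inside that span. In eight of ten or more of these steps the class's median, added to the barrier at B3LYP-D3(BJ)/def2-SVP, gave the barrier at ωB97M-V/def2-TZVP to within 3.4 kcal/mol: on a next step of the class computed alike allow for that much. This step's own barriers, 65.0 kcal/mol at B3LYP-D3(BJ)/def2-SVP and 68.4 kcal/mol at ωB97M-V/def2-TZVP, differ by 3.4 kcal/mol; once the median is added the distance is 1.5 kcal/mol (the sum: 69.9 kcal/mol): within the allowance. This step belongs to the 95 steps counted.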